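`O=[c:5]1[o:4][n:2][c:8](-[c:7]2ccc(C(F)F)cc2)[o:9]1`

The reactant holds a five-membered ring. Its atoms are C5, O4, N2, C8 and O9, in that sequence. C5 carries a carbonyl oxygen outside the ring and is bonded to both ring oxygens, O4 and O9. O4 is bonded to N2, and N2 has no substituent outside the ring. C8 stands between N2 and O9 and bears the aryl group through C7. That aryl ring carries a difluoromethyl group at the position opposite C7. The reaction as drawn is `O=[c:5]1[o:4][n:2][c:8](-[c:7]2ccc(C(F)F)cc2)[o:9]1>>O=[C:5]=[O:4].FC(F)c1cc[c:7]([N:2]=[C:8]=[O:9])cc1`. As drawn, from left to right, this step is a loss of carbon dioxide from a dioxazolone to an isocyanate (the Lossen type).

Carbon dioxide takes C5 and O4 along with the carbonyl oxygen. The isocyanate keeps N2, C8 and O9, and in it N2 carries the aryl ring through C7. C7 is bonded to C8 on the left of the arrow and to N2 on the right. One new bond forms, C7-N2, and three break: C7-C8, N2-O4 and C5-O9.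

The forecaster reasoned that N2-O4 was the weakest link of the ring. It expected the stretching of that bond to dominate the transition state, with C5-O9 loosening alongside and the aryl group hardly moved. Once the ring was open, the nitrogen should be strongly electrophilic and the aryl ring should swing over to bridge C8 and N2. The forecaster pictured a path in two stages: ring opening first, then the aryl shift with complete loss of carbon dioxide. A bridged migration should establish the new bond before the old one is lost, so C7-N2 was expected to change ahead of C7-C8. The forecaster concluded that the transition state would be early because the migration would come after it and the product would lie much lower in energy. The forecaster assumed that dioxazolones of this kind would need heating and would decompose cleanly, and it guessed the barrier from that.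

Numbers now take over from the structures. Barriers are counted from the minimum at the reactant end of the path; unless something else is named they are given in electronic energy, in the gas phase, at B3LYP-D3(BJ)/def2-SVP. Bond orders are Wiberg bond orders in the IAO basis and charges are IAO charges.

Near the start of the stretch, attention belongs on N2-O4 and C5-O9 in the ring, on C7-C8 at the aryl group, and on the gap C7-N2 that the new bond has to span. At 2% of the stretch of the path in which the bonds change the electronic energy at B3LYP-D3(BJ)/def2-SVP in the gas phase is 11.9 kcal/mol above the minimum at the reactant end of the path, with C7-N2 at 2.40 Å (bond order 0.01), C7-C8 at 1.50 Å (0.99), N2-O4 at 1.46 Å (0.95), C5-O9 at 1.53 Å (0.82).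

Where on this stretch does the transition state lie? The transition state comes at 37% of the stretch of the path in which the bonds change. The blind forecast that the transition state would be early does not hold: judged by how far the bond changes have come, the transition state is central. And how do the ring bonds compare with the bonds at C7 at that point? At the transition state, C7-C8 is less advanced than N2-O4, and C5-O9 is further along than C7-N2 at the transition state.

How much energy does the climb to the transition state take? For that climb the calculation gives a 42.4 kcal/mol barrier in electronic energy above the minimum at the reactant end of the path at B3LYP-D3(BJ)/def2-SVP in the gas phase. Beside it stands a 45.0 kcal/mol barrier in electronic energy above the minimum at the reactant end of the path at ωB97M-V/def2-TZVP//B3LYP-D3(BJ)/def2-SVP in the gas phase. As to the height, the blind forecast of 32.0 kcal/mol for the barrier in electronic energy above the minimum at the reactant end of the path at B3LYP-D3(BJ)/def2-SVP in the gas phase came out 10.4 kcal/mol too low.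

Do the bonds change together or one after the other? Along the path N2-O4 changes before C7-N2, and along the path C5-O9 changes before C7-C8. How are the four changes spaced along the stretch? C5-O9 reaches half of its change at 19% of the stretch of the path in which the bonds change, and N2-O4 reaches half of its change at 30% of that stretch. On this measure C5-O9 leads, which goes against the forecaster's guess that N2-O4 would dominate with C5-O9 loosening alongside. C7-N2 reaches half of its change at 61% of that stretch, and C7-C8 reaches half of its change at 61% of that stretch. Concerning the two bonds at C7, the blind forecast that C7-N2 would change before C7-C8 along the path stays open: the calculation does not settle it. What of the shape of the whole path? The forecast that the path would run in two stages does not hold: the path has a single stage.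

The next place to look lies beyond the transition state, again at the aryl carbon C7 with its two bonds and at the two ring bonds. At 76% of the stretch of the path in which the bonds change the electronic energy at B3LYP-D3(BJ)/def2-SVP in the gas phase is 4.6 kcal/mol above the minimum at the reactant end of the path, with C7-N2 at 1.59 Å (bond order 0.78), C7-C8 at 1.80 Å (0.27), N2-O4 at 2.54 Å (0.00), C5-O9 at 2.50 Å (0.02). At 76% of that stretch the path is not yet at its end: the energy there lies 51.1 kcal/mol above the minimum at the product end of the path. The step as a whole has a -46.5 kcal/mol reaction energy in electronic energy between the minima at the two ends of the path at B3LYP-D3(BJ)/def2-SVP in the gas phase.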